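Start with the groups on the reacting atoms in `C1CC1/[CH:8]=[S+:5]/[O-:4].CC(C)(C)[C:3]#[CH:6]>>CC(C)(C)[C:3]1=[CH:6][C@H:8](C2CC2)[S:5][O:4]1`. A cyclopropyl group sits on C8 of the sulfine, and C8 is bonded to S5, which carries O4. A tert-butyl group sits on C3 of the alkyne, and C6 carries a hydrogen. Which bonds must form? C8-C6 forms and O4-C3 forms, so a ring closes. The product ring holds five atoms: C3, C6, C8, S5 and O4.

As drawn, from left to right, this step is a 1,3-dipolar cycloaddition of a sulfine (a thiocarbonyl oxide) to an alkyne.

What would you expect from the structures alone? The forecaster reasoned that an alkyl group would polarize the alkyne only weakly. The forecaster judged that the sulfine would be a moderate dipole. It expected both to push the barrier somewhat above those of strongly matched pairs. The forecaster also reasoned that the compact cyclopropyl group would leave the cycloaddition geometrically easy. The forecaster reasoned that trading pi bonds for sigma bonds would make the whole step strongly favorable.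

So how high is the climb? You need a convention for that: barriers are counted from the separated molecules; unless something else is named they are given in electronic energy, in the gas phase, at ωB97M-V/def2-TZVP//B3LYP-D3(BJ)/def2-SVP. The calculation places the saddle point at a barrier of 18.8 kcal/mol in electronic energy above the separated molecules at ωB97M-V/def2-TZVP//B3LYP-D3(BJ)/def2-SVP in the gas phase. The blind forecast of 17.0 kcal/mol for the barrier in electronic energy above the separated molecules at ωB97M-V/def2-TZVP//B3LYP-D3(BJ)/def2-SVP in the gas phase came out 1.8 kcal/mol too low, which counts as a hit.

Now let us go through the kinds of energy. Zero-point energy is the vibrational energy that a molecule keeps even at absolute zero. Include it and you reach a barrier of 19.7 kcal/mol in electronic energy with zero-point energy above the separated molecules at ωB97M-V/def2-TZVP//B3LYP-D3(BJ)/def2-SVP in the gas phase. Enthalpy comes next, with a barrier of 19.3 kcal/mol in enthalpy above the separated molecules at ωB97M-V/def2-TZVP//B3LYP-D3(BJ)/def2-SVP in the gas phase. What does free energy give? You get a barrier of 32.0 kcal/mol in free energy (harmonic, 1 atm) above the separated molecules at ωB97M-V/def2-TZVP//B3LYP-D3(BJ)/def2-SVP in the gas phase. Treat the low modes differently and you have a barrier of 32.7 kcal/mol in free energy (low modes after Grimme, 1 atm) above the separated molecules at ωB97M-V/def2-TZVP//B3LYP-D3(BJ)/def2-SVP in the gas phase. Now change the standard state. The harmonic treatment then stands at a barrier of 30.1 kcal/mol in free energy (harmonic, 1 M) above the separated molecules at ωB97M-V/def2-TZVP//B3LYP-D3(BJ)/def2-SVP in the gas phase. The low-mode treatment stands at a barrier of 30.8 kcal/mol in free energy (low modes after Grimme, 1 M) above the separated molecules at ωB97M-V/def2-TZVP//B3LYP-D3(BJ)/def2-SVP in the gas phase.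

Next, keep the geometries and vary the level. Side by side, the barrier in electronic energy above the separated molecules in the gas phase, always with the saddle point and the minima on both sides as optimised at B3LYP-D3(BJ)/def2-SVP, comes to 8.4 kcal/mol at B3LYP-D3(BJ)/def2-SVP, 16.5 kcal/mol at B3LYP-D3(BJ)/def2-TZVP, 16.1 kcal/mol at ωB97X-D/6-311+G(d,p), 13.3 kcal/mol at ωB97X-D/def2-SVP and 18.8 kcal/mol at ωB97M-V/def2-TZVP. What does each move away from the geometry's own level do? Going from B3LYP-D3(BJ)/def2-SVP to ωB97X-D/def2-SVP//B3LYP-D3(BJ)/def2-SVP, in electronic energy in the gas phase, raises the barrier, counted from the separated molecules, by 4.9 kcal/mol. Next, going from B3LYP-D3(BJ)/def2-SVP to ωB97X-D/6-311+G(d,p)//B3LYP-D3(BJ)/def2-SVP, in electronic energy in the gas phase, raises the barrier, counted from the separated molecules, by 7.7 kcal/mol. Last, going from B3LYP-D3(BJ)/def2-SVP to B3LYP-D3(BJ)/def2-TZVP//B3LYP-D3(BJ)/def2-SVP, in electronic energy in the gas phase, raises the barrier, counted from the separated molecules, by 8.1 kcal/mol.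

Where does the step lead? You find a reaction energy in electronic energy between the minima at the two ends of the path at B3LYP-D3(BJ)/def2-SVP in the gas phase that comes to -57.4 kcal/mol. The step ends with a reaction energy in electronic energy between the minima at the two ends of the path at ωB97M-V/def2-TZVP//B3LYP-D3(BJ)/def2-SVP in the gas phase that comes to -49.0 kcal/mol. The calculation also has a reaction energy in electronic energy between the separate, relaxed molecules of the two sides at ωB97M-V/def2-TZVP//B3LYP-D3(BJ)/def2-SVP in the gas phase that comes to -54.0 kcal/mol. The blind forecast of -36.0 kcal/mol for the reaction energy in electronic energy between the separate, relaxed molecules of the two sides at ωB97M-V/def2-TZVP//B3LYP-D3(BJ)/def2-SVP in the gas phase came out 18.0 kcal/mol too high.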